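A forecaster working blind could see the drawn structures of this step, the bonds that change, the level and the medium. No calculated number reached it. The reaction as drawn is `Fc1ccc([N+:11]#[C-:6])cc1.CS[c:7]1[n:3][n:1][c:10](SC)[n:5][n:4]1>>CS[C@:7]12/[C:6](=[N:11]\c3ccc(F)cc3)[C@:10](SC)([N:1]=[N:3]1)[N:5]=[N:4]2`. The step drawn here, read from left to right, is a [4+1] cycloaddition of an isocyanide to a 1,2,4,5-tetrazine. Partner A is `[C-:6]#[N+:11]c1ccc(F)cc1`, which bears C6 and N11, and partner B is `CS[c:7]1[n:3][n:1][c:10](SC)[n:5][n:4]1`, which bears N1, N3, N4, N5, C7 and C10.

Partner B is a six-membered ring of four nitrogens and two carbons, and each ring carbon carries a methylthio group. Partner A ends in C6, which bears the formal negative charge, next to N11, which bears the formal positive charge and the fluorophenyl ring. On the right of the arrow, C6 is joined to both C7 and C10, so C6-C7 and C6-C10 are new bonds and the ring has become a bicyclic frame. C6 stays joined to N11, drawn triple on the left and double on the right. C7 and C10 each have four neighbours in the product. N1-N3 and N4-N5 each rise to a double bond, while C7-N3, C7-N4, C10-N1 and N5-C10 each drop to a single bond.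

The forecaster reasoned that the price of this step would lie in two places. The ring would give up its special stability. The forecaster mistakenly thought that the linear isocyanide would have to bend at C6 so that its lone pair could reach one ring carbon; C6 is the terminal atom, with its lone pair already pointing outward, and the bend would be at N11. The forecaster judged that these two costs would set the height of the barrier. C6 was thought to give through its lone pair and to take through its empty orbital. The forecaster concluded that the two new bonds should form unequally, even on a symmetric ring. The forecaster expected C6-C7 to be the shorter contact at the transition state, with C6-C10 the longer. The ring should be only partly pyramidalized at that point, and the transition state should sit midway along the path.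

The calculation opens on the geometry, with a C6-C7 distance of 1.92 Å at the transition state. The forecast of 2.10 Å for C6-C7 is 0.18 Å longer than the calculated value. The finished bond stands at a C6-C7 distance of 1.58 Å at the product end of the path. Next comes a C6-C10 distance of 2.09 Å at the transition state. The forecast of 2.40 Å for C6-C10 is 0.31 Å longer than the calculated value. That bond ends up with a C6-C10 distance of 1.56 Å at the product end of the path.

For the bonding itself, the bond orders are of Wiberg's kind, in the IAO basis and the charges are IAO charges, at B3LYP-D3(BJ)/def2-SVP. The two links between nitrogens show N4-N5 with a bond order of 1.59 at the transition state and N1-N3 with a bond order of 1.63. Around C7 stand C7-N4 with a bond order of 1.15 and C7-N3 with a bond order of 1.14. Around C10 stand N5-C10 with a bond order of 1.19 and C10-N1 with a bond order of 1.17. The isocyanide link shows C6-N11 with a bond order of 2.40. Now the new bonds: the bond order of C6-C7 at the transition state, 0.46, is larger than that of C6-C10, 0.34. In terms of progress, C6-C7 has made 54% of its change in bond order at the transition state, and C6-C10 has made 40% of its change in bond order. The two forming bonds have made 47% of their change in bond order on average, and the calculation adds a synchronicity of 0.85 at the transition state. The blind forecast that the transition state would be central holds: the transition state is central.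

The charge on the attacking carbon runs from a charge of -0.08 e on C6 at the reactant end of the path to a charge of 0.09 e on C6 at the transition state. Between the partners, partner A has given up 0.21 e of charge at the transition state, and partner B has taken up 0.21 e of charge at the transition state. The separate molecules offer the HOMO of partner A at -7.2 eV at B3LYP-D3(BJ)/def2-SVP and the LUMO of partner A at -1.5 eV at B3LYP-D3(BJ)/def2-SVP. Their counterparts are the HOMO of partner B at -6.4 eV at B3LYP-D3(BJ)/def2-SVP and the LUMO of partner B at -2.9 eV at B3LYP-D3(BJ)/def2-SVP. Comparing the two pairings, the gap from the HOMO of partner B to the LUMO of partner A at B3LYP-D3(BJ)/def2-SVP, 4.9 eV, is larger than the gap from the HOMO of partner A to the LUMO of partner B at B3LYP-D3(BJ)/def2-SVP, 4.3 eV.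

That leaves the energies. Unless the sentence names something else, read every energy as electronic energy at ωB97M-V/def2-TZVP on geometries from B3LYP-D3(BJ)/def2-SVP in the gas phase and every barrier as measured from the separated molecules. Across the whole step the calculation has a reaction energy that comes to -2.0 kcal/mol in electronic energy between the separate, relaxed molecules of the two sides at ωB97M-V/def2-TZVP//B3LYP-D3(BJ)/def2-SVP in the gas phase. Two checks concern the surroundings of the molecules. At B3LYP-D3(BJ)/def2-SVP, in electronic energy, the SMD (solvation model based on density) continuum model of toluene in place of the gas phase raises the barrier, counted from the separated molecules, by 2.3 kcal/mol. Likewise, at B3LYP-D3(BJ)/def2-SVP, in electronic energy, the SMD (solvation model based on density) continuum model of acetonitrile in place of the gas phase raises the barrier, counted from the separated molecules, by 1.6 kcal/mol. As for the height of the climb, level after level on the same structures (the saddle point and the minima on both sides, from B3LYP-D3(BJ)/def2-SVP), the barrier in electronic energy above the separated molecules in the gas phase reads 15.2 kcal/mol at B3LYP-D3(BJ)/def2-SVP, 21.7 kcal/mol at B3LYP/6-31G(d), 9.5 kcal/mol at PBE0-D3(BJ)/def2-SVP, 21.1 kcal/mol at ωB97X-D/def2-TZVP and 19.3 kcal/mol at ωB97M-V/def2-TZVP. The blind forecast of 17.0 kcal/mol for the barrier in electronic energy above the separated molecules at ωB97M-V/def2-TZVP//B3LYP-D3(BJ)/def2-SVP in the gas phase lies 2.3 kcal/mol under the calculated value.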